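Student: Which bonds change when these two molecules react, and how high is the barrier of this step?

Tutor: Start with the drawing, `[H]/N=[C:3](/C)[CH:5]=C.C[NH:6]C>>[H]/N=[C:3](/C)[N:6](C)C.C=[CH2:5]`. C3 carries a methyl group and a nitrogen joined to it by a double bond, and that nitrogen bears one hydrogen. The other neighbour of C3 is C5, the inner carbon of a vinyl group, which bears one hydrogen of its own and a double bond to a methylene end. The partner is dimethylamine: N6 carries two methyl groups and H6. What changes in this step is this: a carbon-hydrogen bond forms, a carbon-nitrogen bond forms, a carbon-carbon bond breaks and a hydrogen-nitrogen bond breaks; the class of this step holds steps that start from two molecules, taken from a public data set and computed anew, that share one pattern of such changes with it. Membership goes by the changing bonds and by which of them share an atom, not by what else the molecules bear; the largest member has 10 non-hydrogen atoms.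

Now put the labels on those changes. At the amine, N6-H6 breaks, and H6-C5 forms. At the carbon chain, C3-C5 breaks, and N6-C3 forms. At the saddle point the reacting atoms C3, C5, H6 and N6 form a ring of four atoms. One product has N6-C3 as its new bond: C3 now bears the dimethylamino group where the vinyl group stood. The other product is ethene, with H6-C5 as its new bond: C5 now bears the former H6 where C3 stood. Both barriers count from the separated molecules, at B3LYP-D3(BJ)/def2-SVP in the gas phase, with geometries and harmonic frequencies of that level; in this class two molecules meet at the saddle point. The energy that vibrations keep at absolute zero, the zero-point energy, differs between starting point and saddle point: that difference is added to the electronic barrier. This step's barrier goes from 68.8 kcal/mol in electronic energy to 67.5 kcal/mol with zero-point energy: by -1.3 kcal/mol. The class is counted over 88 steps: their median correction is -1.9 kcal/mol, and four in five of them fall between -2.9 kcal/mol and -0.5 kcal/mol; the step told here lies inside that range. On a further step of the class take 1.9 kcal/mol off the electronic barrier and keep a margin of 1.4 kcal/mol: that held in at least four of five counted steps. What the median correction gives here, 66.9 kcal/mol, misses the computed 67.5 kcal/mol by 0.6 kcal/mol: inside the margin.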